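Which bonds have to change in `c12c(ncn1c(=O)n(CC)[n:2]n2)C(N)=O.c1c(F)ccc(c1)[CH2:4][Br:9]>>c1(C(N)=O)ncn2c(n([n+:2]([CH2:4]c3ccc(F)cc3)nc21)CC)=O.[Br-:9]`? N2-C4 forms and C4-Br9 breaks. What happens here is an SN2 attack on an alkyl halide by the ring nitrogen of a pyridine-type ring. In the substrate, N2 is an uncharged ring nitrogen bonded to the nitrogen that bears the ethyl group. In the product it carries a formal positive charge, C4 joins it to the fluorophenyl ring, and bromide stands apart as an anion.

Before any figure for this saddle point can be trusted, three things have to be known. How high does the barrier lie? In which kind of energy is it quoted? From which zero is it counted? The setting comes here: the measure is gas-phase electronic energy, from the separated molecules, unless noted. The origin of both energies and geometries is OrbMol v2, a neural network potential. On that footing this step has a barrier that comes to 38.9 kcal/mol in electronic energy above the separate molecules. The path began from a single starting conformer.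

What becomes of that figure once vibrations enter the count? The free energy used here treats low modes after Grimme: the entropy of each vibration is placed between that of a harmonic oscillator and that of a free rotor, the softer the vibration the closer to the rotor, while zero-point energy and enthalpy stay harmonic. The same saddle point then carries a barrier that comes to 53.7 kcal/mol in free energy (low modes treated after Grimme, 298 K, 1 atm) above the isolated molecules. Free energy instead of electronic energy lifts the barrier counted from the separated molecules by 14.8 kcal/mol.

The sceptic's remaining question concerns the zero. Are the two molecules to be taken apart, or as the pair they form? Taken as a pair, they give the step a barrier that comes to 44.1 kcal/mol in electronic energy above the partners' complex. The electronic barrier is 5.2 kcal/mol higher from the partners' complex than from the separate molecules. The free-energy counterpart for the pair is a barrier that comes to 45.6 kcal/mol in free energy above the two partners' complex. The potential stands in for ωB97M-V in def2-TZVPD.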